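Notes to self on the carbon shift in `CC(=O)[CH2:9][O:1][N:6](C)C>>CC(=O)[CH2:9][N+:6](C)(C)[O-:1]`. What the forecaster could see: the two drawn structures, the list of changing bonds, the method and the medium. What it could see nothing of: any number from the calculation.

The structures as drawn. In the reactant `CC(=O)[CH2:9][O:1][N:6](C)C` the methylene carbon C9 carries the acetyl group and is bonded to O1, and O1 is bonded to N6, which bears two methyl groups. In the product `CC(=O)[CH2:9][N+:6](C)(C)[O-:1]` C9 is bonded to N6. N6 then has four substituents and a formal positive charge, and O1 has a formal negative charge. C9-N6 forms and C9-O1 breaks. The nitrogen-oxygen bond is drawn on both sides, so the reacting atoms make a ring of three at the saddle point.

Now the forecast. The forecaster reasoned that building separated charges with nothing around to stabilise them should make the product side less stable than the neutral reactant. From that the forecaster concluded that the transition state should look like the product, that is, late. For the barrier, the forecaster argued that the nitrogen lone pair would have to reach C9 at an angle bent away from a collinear attack, because the ring has only three members. It reasoned that this bent geometry and the charge build-up should push the barrier up. The forecaster thought that the acetyl group could help somewhat by spreading partial negative character on C9 in an enolate-like manner. For the geometry, the forecaster pictured both partial bonds stretched inside a tight triangle. It expected the forming bond to be slightly longer than the breaking one, since the bond to nitrogen would still be under construction while the bond to oxygen would already be weakened in a late transition state.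

Then the geometry of the saddle point. The calculation gives C9-N6 at 1.86 Å and C9-O1 at 1.91 Å at the transition state. A word on definitions: the charges are IAO charges and the bond orders are of Wiberg's kind, in the IAO basis, at B3LYP-D3(BJ)/def2-SVP on the data set's geometries. The calculation gives a bond order of 0.44 for C9-N6 at the transition state and a bond order of 0.41 for C9-O1. On each bond's share of its change: C9-N6 stands at 49% of its change in bond order, and C9-O1 stands at 63% of its change in bond order. On the average: the two forming and breaking bonds have made 56% of their change in bond order on average. The calculation also gives a synchronicity of 0.88 at the transition state. For the three ring atoms it gives N6 with a charge of 0.06 e at the transition state, C9 with a charge of -0.06 e and O1 with a charge of -0.58 e.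

Next the energies, and the convention for them: what follows is electronic energy at B3LYP-D3/TZVP in the gas phase wherever nothing else is named, with each barrier counted from the reactant as the data set optimised it on its own. The RGD1 data set gives the energies, at B3LYP-D3/TZVP; ours, on the set's geometries, are the bond orders and charges, at B3LYP-D3(BJ)/def2-SVP; the set assigned the saddle point to this reaction with a trained classifier, and it reports no path followed from it at a DFT level. The calculation gives a 69.7 kcal/mol barrier in electronic energy at B3LYP-D3/TZVP in the gas phase (above the reactant as the data set optimised it on its own). For the two sides it gives a reaction energy in electronic energy at B3LYP-D3/TZVP in the gas phase (between the molecules of the two sides, each as the data set optimised it on its own) that comes to 12.8 kcal/mol. For the way back it gives a reverse barrier of 56.9 kcal/mol in electronic energy at B3LYP-D3/TZVP in the gas phase (above the product as the data set optimised it on its own).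

Verdicts, item by item. On the barrier: the blind forecast of 42.0 kcal/mol for the barrier in electronic energy at B3LYP-D3/TZVP in the gas phase (above the reactant as the data set optimised it on its own) came out 27.7 kcal/mol too low. On the position of the transition state: the blind forecast that the transition state would be late does not hold: this is a central transition state. On the forming bond: the blind forecast of 2.02 Å for C9-N6 at the transition state came out 0.16 Å too long. On the breaking bond: the forecast of 1.95 Å for C9-O1 came out 0.04 Å too long, which counts as a hit.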